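The bonds to be made and broken lie on the labelled atoms of `O=[C:7]1[CH2:3]/[C:4](=C\c2ccccn2)[O:6]1>>O=[C:7]=[O:6].C(c1ccccn1)=[C:4]=[CH2:3]`. The step drawn here, read from left to right, is a loss of carbon dioxide from a 4-alkylidene beta-lactone to an allene.

The two bonds that break are C3-C7 and O6-C4. The reactant `O=[C:7]1[CH2:3]/[C:4](=C\c2ccccn2)[O:6]1` is a lactone with a four-membered ring. The ring atoms are the carbonyl carbon C7, the methylene carbon C3, the alkene carbon C4 and the ring oxygen O6; C3 and O6 are each bound to both C4 and C7. C7 also carries the carbonyl oxygen, which has no label. C3 carries two hydrogens. C4 carries an exocyclic double bond to an unlabelled carbon, and that carbon holds one hydrogen and a pyridine ring, joined through the ring carbon next to the nitrogen. The product side has two separate molecules. One is carbon dioxide, `O=[C:7]=[O:6]`, with C7 at its centre, and here C7-O6 rises to a double bond. The other is the allene `[CH2:3]=[C:4]=Cc1ccccn1`, and here C3-C4 rises to a double bond. C4 is now the central allene carbon, with the methylene carbon C3 at one end and the carbon holding the pyridine ring at the other.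

By reaction energy is meant the difference between the separate, relaxed molecules of the two sides; electronic energies in the gas phase are used throughout; both levels are run on one set of geometries, from B3LYP-D3(BJ)/def2-SVP. This step's reaction energy reads 0.3 kcal/mol at B3LYP/def2-SVP and 3.6 kcal/mol at B3LYP-D3(BJ)/def2-SVP; that is a shift of +3.3 kcal/mol. In this class, with 60 steps counted, the shift has a median of +3.3 kcal/mol, eight of ten from +2.9 kcal/mol to +4.5 kcal/mol; this step, one of those counted, lies inside that span. As to a further step of the class, the class's rule gives its reaction energy at B3LYP-D3(BJ)/def2-SVP as the one at B3LYP/def2-SVP plus 3.3 kcal/mol, allowing 1.2 kcal/mol, that span's farthest reach from its median; the margin tells how well the one level can stand in for the other in this class, not how accurate either is. On this step 0.3 kcal/mol plus 3.3 kcal/mol gives 3.6 kcal/mol, which is the value computed at B3LYP-D3(BJ)/def2-SVP to the tenth.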